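Note to self, start from the drawing: `CO[C:2]1=[C:7]([Si](C)(C)C)[CH2:9][C:3](=O)[O:8][CH2:6]1>>CO[C:2]([C:7]([Si](C)(C)C)=[CH2:9])=[CH2:6].O=[C:3]=[O:8]`. C2 carries the methoxy group and C7 the trimethylsilyl group, and the ring double bond joins these two atoms. C9 is a methylene between C7 and the carbonyl carbon C3. C6 is a methylene between C2 and the ring oxygen O8. The ring as drawn has six atoms: C2, C7, C9, C3, O8 and C6.

Two ring bonds have to break, C9-C3 and C6-O8. C3 and O8 go off with the carbonyl oxygen as carbon dioxide, and C3-O8 rises to a double bond. On the remaining chain, C9-C7 rises to a double bond, C2-C6 rises to a double bond, and C7-C2 drops to a single bond. As drawn, from left to right, this step is a retro-hetero-Diels-Alder loss of carbon dioxide from a 3,6-dihydro-2-pyranone to a diene.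

How high is the saddle point of this step, and how many kcal/mol separate one level from the next? The saddle point and the minima on both sides were optimised at B3LYP-D3(BJ)/def2-SVP, and every other level is a single point on those structures. Barriers are counted from the reactant at its lowest located minimum; unless something else is named they are given in electronic energy, in the gas phase, at B3LYP-D3(BJ)/def2-SVP. The geometry's own level gives a 38.3 kcal/mol barrier in electronic energy above the reactant at its lowest located minimum at B3LYP-D3(BJ)/def2-SVP in the gas phase.

The same functional and basis set come next, this time with the dispersion term left out. That level returns a 40.0 kcal/mol barrier in electronic energy above the reactant at its lowest located minimum at B3LYP/def2-SVP//B3LYP-D3(BJ)/def2-SVP in the gas phase. Then the basis set is swapped with the dispersion term back in, and the calculation has a 37.3 kcal/mol barrier in electronic energy above the reactant at its lowest located minimum at B3LYP-D3(BJ)/6-31G(d)//B3LYP-D3(BJ)/def2-SVP in the gas phase. Another functional and another basis set at once come to a 45.1 kcal/mol barrier in electronic energy above the reactant at its lowest located minimum at ωB97M-V/def2-TZVP//B3LYP-D3(BJ)/def2-SVP in the gas phase.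

And how do the two sides of the step compare at each of these levels? The geometry's own level has a reaction energy of 0.4 kcal/mol in electronic energy between the separate, relaxed molecules of the two sides at B3LYP-D3(BJ)/def2-SVP in the gas phase. With the dispersion term left out, the calculation has a reaction energy of -3.9 kcal/mol in electronic energy between the separate, relaxed molecules of the two sides at B3LYP/def2-SVP//B3LYP-D3(BJ)/def2-SVP in the gas phase. The swapped basis set brings a reaction energy of 1.5 kcal/mol in electronic energy between the separate, relaxed molecules of the two sides at B3LYP-D3(BJ)/6-31G(d)//B3LYP-D3(BJ)/def2-SVP in the gas phase. The other functional and basis set come to a reaction energy of -0.9 kcal/mol in electronic energy between the separate, relaxed molecules of the two sides at ωB97M-V/def2-TZVP//B3LYP-D3(BJ)/def2-SVP in the gas phase.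

Now the shifts against the geometry's own level, with the dispersion term first. At B3LYP-D3(BJ)/def2-SVP, in electronic energy, the D3(BJ) dispersion term lowers the barrier, counted from the reactant at its lowest located minimum, by 1.7 kcal/mol. For the remaining functional and basis set, in electronic energy in the gas phase, the change from B3LYP-D3(BJ)/def2-SVP to ωB97M-V/def2-TZVP//B3LYP-D3(BJ)/def2-SVP raises the barrier, counted from the reactant at its lowest located minimum, by 6.8 kcal/mol.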